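`O=[C:3]1[CH:5]=[C:2](c2ccncc2)[C@@H:1]1F`

Student: If the 4-pyridyl group on C2 of this fluorinated four-membered ring is swapped for an ethyl group, what happens to the ring opening?

Tutor: Start with that single change. The group on C2 is all that differs: the 4-pyridyl member is `O=C1C=C(c2ccncc2)[C@@H]1F`, the ethyl member is `CCC1=CC(=O)[C@@H]1F`, and every other atom stays as it was. The members happen to be drawn with opposite configurations at C1, but the hand is arbitrary, since either enantiomer of each opens in the same way.

Now read off what has to happen, taking the 4-pyridyl member as the example: `O=[C:3]1[CH:5]=[C:2](c2ccncc2)[C@@H:1]1F>>O=[C:3]=[CH:5]/[C:2](c1ccncc1)=[CH:1]\F`. The carbonyl carbon C3 parts from C1, the carbon that carries the fluorine. C3-C1 breaks, and the ring opens to a chain. Around the rest of the ring, C2-C1 rises to a double bond, C5-C2 drops to a single bond, and C3-C5 gains double-bond character.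

Where does that leave the group? C2 neither gains nor loses a bond as drawn, yet its bonds to C1 and to C5 both change order. The group therefore sits on a reacting atom, directly next to C1, one end of the breaking bond.

That leaves three open questions. Does the barrier change with the group, and by how much? How far has the breaking bond come at each transition state? Where does each step end?

Take the barrier to begin with. What follows is electronic energy at ωB97M-V/def2-TZVP on geometries from B3LYP-D3(BJ)/def2-SVP in the gas phase wherever nothing else is named, with each barrier counted from the reactant at its lowest located minimum. From the 4-pyridyl member to the ethyl member the barrier in electronic energy above the reactant at its lowest located minimum at ωB97M-V/def2-TZVP//B3LYP-D3(BJ)/def2-SVP in the gas phase goes up by 1.6 kcal/mol, from 36.9 kcal/mol to 38.5 kcal/mol.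

Next, look inside each transition state. One bond breaks in this step, and the bond to ask about is C3-C1. By bond order is meant the Wiberg bond order in the IAO basis, at B3LYP-D3(BJ)/def2-SVP. How far has C3-C1 travelled in each member at the saddle point? Set side by side, the share of its change in bond order that C3-C1 has made at the transition state of the 4-pyridyl member, 58%, and that at the transition state of the ethyl member, 59%, are about the same.

And where does each saddle point lie along its path? The transition state is central in both members.

Now go to the far end of the step, the open chains. The reaction energy in electronic energy between the separate, relaxed molecules of the two sides at ωB97M-V/def2-TZVP//B3LYP-D3(BJ)/def2-SVP in the gas phase for the 4-pyridyl member, -1.3 kcal/mol, and that for the ethyl member, -0.8 kcal/mol, are about the same.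

There is one more comparison to look at, the two barriers at the level of the geometries themselves. The barrier in electronic energy above the reactant at its lowest located minimum at B3LYP-D3(BJ)/def2-SVP in the gas phase for the ethyl member, 35.0 kcal/mol, is higher than that for the 4-pyridyl member, 33.8 kcal/mol.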